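Notes to self on a blind forecast for one cycloaddition step, set against the calculation. The forecaster could see the two drawn reactants, the drawn product, the list of bonds that change, and the level and medium it was asked about. It could see no energy, no length, no bond order.

What the structures say on their own: partner A is `C/[CH:5]=[CH:2]/[CH:3]=[CH:8]/C#N`, which bears C2, C3, C5 and C8, and partner B is `N#C[C:6]#[C:7]C#N`, which bears C6 and C7. The whole step reads `C/[CH:5]=[CH:2]/[CH:3]=[CH:8]/C#N.N#C[C:6]#[C:7]C#N>>C[C@@H:5]1[CH:2]=[CH:3][C@H:8](C#N)[C:7](C#N)=[C:6]1C#N`. In partner A the carbon chain runs C5, C2, C3, C8, with a methyl group on C5 and a cyano group on C8. In partner B the two alkyne carbons C6 and C7 each carry one cyano group, so that molecule is symmetric as drawn. C5-C6 forms and C8-C7 forms, so a ring closes. The product ring has six members. Inside it C2-C3 rises to a double bond, while C5-C2 drops to a single bond, C3-C8 drops to a single bond and C6-C7 drops from a triple to a double bond.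

Now the forecaster's line of thought. The forecaster reasoned that the alkyne with its two cyano groups would take up electron density and that the diene would supply it. It reasoned, mistakenly, that the methyl group on C5 should make that end the better donor, and that the cyano group on C8 should make the other end a poorer one; in fact the cyano group makes the far carbon, C5, the electrophilic end of the diene. Since the alkyne is symmetric, the forecaster expected any unevenness between the two new bonds to come from the diene alone. It therefore expected C5-C6 to be the shorter of the two new bonds at the transition state and C8-C7 the longer. For the barrier, the forecaster thought that the alkyne would be an excellent acceptor, that the methyl group would help slightly, and that the cyano group on the diene would roughly cancel that help. The forecaster argued that joining two molecules into one should carry an entropic cost on top of the electronic barrier. For the look of the transition state, the forecaster reasoned that two strong new bonds and a strongly exothermic step should go with intermediate bond formation, which it would call central.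

On to the geometry of the saddle point, where the reacting atoms form a ring of six atoms. The optimised structure has C5-C6 measuring 2.29 Å at the transition state. The forecast of 2.15 Å for C5-C6 was 0.14 Å too short, which counts as a hit. The other new bond comes next, with C8-C7 measuring 2.32 Å. For this second distance, the forecast of 2.36 Å for C8-C7 was 0.04 Å too long, which counts as a hit. Side by side, C5-C6 at the transition state, 2.29 Å, and C8-C7, 2.32 Å, are about the same. For reference, the closed ring ends with C5-C6 measuring 1.51 Å at the product end of the path and C8-C7 measuring 1.52 Å.

Next question: how high is the climb? A convention before any energy: energies are given in free energy (harmonic, 1 M) at ωB97M-V/def2-TZVP//B3LYP-D3(BJ)/def2-SVP in the gas phase, unless something else is named, and a barrier is counted from the separated molecules. I want the spread over methods on file too, so I keep the whole series: The barrier in free energy (harmonic, 1 M) above the separated molecules in the gas phase, always with the saddle point and the minima on both sides as optimised at B3LYP-D3(BJ)/def2-SVP, comes to 25.4 kcal/mol at B3LYP-D3(BJ)/def2-SVP, 35.0 kcal/mol at B3LYP/6-31G(d), 27.6 kcal/mol at B3LYP-D3(BJ)/def2-TZVP, 28.4 kcal/mol at M06-2X/6-311+G(d,p) and 30.1 kcal/mol at ωB97M-V/def2-TZVP. As to the height, the blind forecast of 27.0 kcal/mol for the barrier in free energy (harmonic, 1 M) above the separated molecules at ωB97M-V/def2-TZVP//B3LYP-D3(BJ)/def2-SVP in the gas phase was 3.1 kcal/mol too low.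

A quick look at what each partner has to pay on the way up. In the calculation, the 15.0 kcal/mol of electronic energy to distort partner A, the 18.5 kcal/mol of electronic energy to distort partner B and the electronic interaction energy of -18.4 kcal/mol between them add up to the barrier of 15.1 kcal/mol in electronic energy above the separated molecules at B3LYP-D3(BJ)/def2-SVP in the gas phase. Between the two fragments, the electronic distortion energy of partner B at B3LYP-D3(BJ)/def2-SVP in the gas phase, 18.5 kcal/mol, is larger than that of partner A, 15.0 kcal/mol. On the orbital side, the gap from the HOMO of partner B to the LUMO of partner A at B3LYP-D3(BJ)/def2-SVP, 6.9 eV, is larger than the gap from the HOMO of partner A to the LUMO of partner B at B3LYP-D3(BJ)/def2-SVP, 3.4 eV. Definitions for what follows: charges are IAO charges and bond orders are Wiberg bond orders in the IAO basis, at B3LYP-D3(BJ)/def2-SVP. At the saddle point partner A has given up 0.21 e of charge at the transition state.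

Last question: how far along the path does the saddle point sit? By bond order, C5-C6 has made 29% of its change in bond order at the transition state, and C8-C7 has made 28% of its change in bond order. For the pair, on average the two forming bonds stand at 28% of their change in bond order. The calculation also says that along the path C5-C6 and C8-C7 change together. On the position of the saddle point, the blind forecast that the transition state would be central does not hold: the transition state is early.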